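The step is `CO/[C:7]([CH:6]=[CH2:9])=[CH:5]\CCC/[CH:8]=[CH:1]/Cl>>CO[C:7]1=[CH:6][CH2:9][C@H:1](Cl)[C@H:8]2CCC[C@H:5]12`. On the open chain at the left, a methoxy group sits on C7, which is double-bonded to C5 and joined through C6 to the methylene end C9. A chlorine sits on C1, which is double-bonded to C8. Three methylene groups link C5 to C8.

Which bonds must change on the way to the right-hand side? C9-C1 forms and C5-C8 forms. C6-C7 rises to a double bond. C9-C6 drops to a single bond, C7-C5 drops to a single bond and C1-C8 drops to a single bond. The product as drawn holds a six-membered ring fused to a five-membered ring, with the methoxy group still on C7 and the chlorine still on C1.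

The step drawn here, read from left to right, is an intramolecular Diels-Alder reaction.

Where does the geometry come from? The saddle point and the minima on both sides were optimised at B3LYP-D3(BJ)/def2-SVP, and the ring fusion at this saddle point is trans. Every other level here is a single point on those geometries.

How high is the barrier at each level? Energies are given in electronic energy at B3LYP-D3(BJ)/def2-SVP in the gas phase and a barrier is counted from the reactant at its lowest located minimum, unless something else is named. The geometry's own level gives a barrier of 24.0 kcal/mol in electronic energy above the reactant at its lowest located minimum at B3LYP-D3(BJ)/def2-SVP in the gas phase. The first single point yields a barrier of 27.0 kcal/mol in electronic energy above the reactant at its lowest located minimum at B3LYP-D3(BJ)/def2-TZVP//B3LYP-D3(BJ)/def2-SVP in the gas phase. The second returns a barrier of 27.4 kcal/mol in electronic energy above the reactant at its lowest located minimum at M06-2X/6-31G(d)//B3LYP-D3(BJ)/def2-SVP in the gas phase. The third comes out with a barrier of 29.9 kcal/mol in electronic energy above the reactant at its lowest located minimum at ωB97X-D/6-311+G(d,p)//B3LYP-D3(BJ)/def2-SVP in the gas phase.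

What separates the two ends of the step? The geometry's own level has a reaction energy that comes to -39.2 kcal/mol in electronic energy between the reactant and the product, each at its lowest located minimum at B3LYP-D3(BJ)/def2-SVP in the gas phase. The first single point has a reaction energy that comes to -33.0 kcal/mol in electronic energy between the reactant and the product, each at its lowest located minimum at B3LYP-D3(BJ)/def2-TZVP//B3LYP-D3(BJ)/def2-SVP in the gas phase. The second has a reaction energy that comes to -44.3 kcal/mol in electronic energy between the reactant and the product, each at its lowest located minimum at M06-2X/6-31G(d)//B3LYP-D3(BJ)/def2-SVP in the gas phase. The third has a reaction energy that comes to -42.7 kcal/mol in electronic energy between the reactant and the product, each at its lowest located minimum at ωB97X-D/6-311+G(d,p)//B3LYP-D3(BJ)/def2-SVP in the gas phase.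

How far does each single-point barrier stand from the barrier at the geometry's own level? Taking the levels in the same order, from B3LYP-D3(BJ)/def2-SVP to B3LYP-D3(BJ)/def2-TZVP//B3LYP-D3(BJ)/def2-SVP the barrier, counted from the reactant at its lowest located minimum, rises by 3.0 kcal/mol; both barriers are in electronic energy in the gas phase. For the second single point, from B3LYP-D3(BJ)/def2-SVP to M06-2X/6-31G(d)//B3LYP-D3(BJ)/def2-SVP the barrier, counted from the reactant at its lowest located minimum, rises by 3.4 kcal/mol; both barriers are in electronic energy in the gas phase. For the third, from B3LYP-D3(BJ)/def2-SVP to ωB97X-D/6-311+G(d,p)//B3LYP-D3(BJ)/def2-SVP the barrier, counted from the reactant at its lowest located minimum, rises by 5.9 kcal/mol; both barriers are in electronic energy in the gas phase.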